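`Cc1ccc2c(c1NC(=O)c1ccccc1)OCC[C:4]2=[O:9].[FeH2:6]<-1<-2(<-[NH:8](CC[P:5]1(C)C)CC[P:1]2(C)C)<-[C-]#[O+]`

I start at the metal: hydrides H6a and H6b sit on Fe6, and H8 sits on N8 of the pincer. Now the whole step, a ketone meeting an iron dihydride: `Cc1ccc2c(c1NC(=O)c1ccccc1)OCC[C:4]2=[O:9].[FeH2:6]<-1<-2(<-[NH:8](CC[P:5]1(C)C)CC[P:1]2(C)C)<-[C-]#[O+]>>Cc1ccc2c(c1NC(=O)c1ccccc1)OCC[C@@H:4]2[O-:9].[FeH+:6]<-1<-2(<-[C-]#[O+])<-[NH:8](CC[P:1]2(C)C)CC[P:5]1(C)C`. In the starting complex Fe6 bears carbon monoxide and an amine pincer with two dimethylphosphino arms. I note the notation before going on: arrows in the drawing mark ligands that give both electrons of the bond. On the organic side I see a ketone, C4-O9, inside an oxygen-containing ring fused to a benzene ring. That benzene ring carries a methyl group, and a benzoyl amide nitrogen sits between the methyl carbon and the carbon holding the ring oxygen. In the product form C4 carries the former H6a, O9 is an alkoxide oxygen, and iron bears a positive charge. What kind of event do I have? As drawn, the step is a hydride transfer from iron to a carbonyl carbon, which gives an ion pair. Which bonds do I watch? As the drawing has it, C4-H6a forms while Fe6-H6a breaks. Behind the structures and energies stands a neural network potential named OrbMol v2. Are the drawn partners apart at the start? The two drawn molecules lie together as a single complex at the start. Where does this stand in the whole story? This is one step of the cycle, from a complex taken as formed. Does H6a part from the metal for good? The drawing leaves it out, but at the end H6a is still held by Fe6 as well. What becomes of the hydrogen on nitrogen? H8 stays on N8, and at the end it holds O9 in an ion pair, and its own move was not followed. Which spin state do I assign to iron? All three points were computed with paired spins, as a singlet. Do I get lengths in the reactant form and the product form? Bond lengths at the start and the end are left out, as too few were checked. I walk through the shape now, with the travelling hydrogen first. C4-H6a is 1.56 Å in the transition structure, and Fe6-H6a comes to 1.65 Å at the saddle. Next I look at the contact between the partners. At the saddle point O9···H8 is 2.24 Å. The amine hydrogen and the carbonyl of the ketone come after that. N8-H8 is 1.02 Å in the transition state, and at the transition state O9-C4 is 1.25 Å. The remaining ligands on iron finish the picture. Fe6-H6b is 1.54 Å in the transition structure, and at the saddle point Fe6-N8 comes to 2.06 Å. At the transition state Fe6-P1 comes to 2.19 Å, and Fe6-P5 is 2.18 Å at the saddle point. I turn to the energies. OrbMol v2 aims to copy ωB97M-V/def2-TZVPD; a small network taught at this level on like steps corrected the electronic energies. Zero-point energy is not part of the electronic energies, while a hydrogen moves in this step. The measure is gas-phase electronic energy, from the starting minimum. I read off a 9.5 kcal/mol barrier. The barrier is counted from a single conformer and arrangement of the partners, and a lower one may exist. The end lies 7.8 kcal/mol above the start. That leaves me with 1.7 kcal/mol for the reverse step. One barrier of the step, forward or back, is near the method's error.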